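`C[CH-:7][NH+:2]=[CH2:8].C[CH2:1]O`

Reading the drawing, C7 bears a methyl group and N2 bears a hydrogen, while C1 bears a methyl group and a hydroxyl group: `C[CH-:7][NH+:2]=[CH2:8].C[CH2:1]O>>C[CH:7]([NH:2][CH3:8])[CH:1](C)O`. In this step a carbon-carbon bond forms, a carbon-hydrogen bond forms, a carbon-hydrogen bond breaks and a carbon-nitrogen double bond becomes a single bond; the steps of its class, steps that start from two molecules, taken from a public data set and computed anew, all share this pattern of bonds between the same elements. For the class it counts which bonds change and which of them share an atom, nothing else in the molecules; no member has more than 10 non-hydrogen atoms. The first molecule, `[CH2:8]=[NH+:2][CH-:7]C`, is an open chain of four heavy atoms: the methyl carbon, C7, N2 and the methylene end C8. C7 carries the formal negative charge and one hydrogen, and N2 carries the formal positive charge and a double bond to C8. The second molecule, `C[CH2:1]O`, is ethanol; C1 is the carbon that holds the hydroxyl group, and H1 is one of the two hydrogens on it. In this step C1-H1 breaks, C8-H1 forms and C1-C7 forms. C8-N2 drops to a single bond. At the saddle point the reacting atoms C1, H1, C8, N2 and C7 form a ring of five atoms. In the product, `[CH3:8][NH:2][CH:7](C)[CH:1](C)O`, neither C7 nor N2 bears a formal charge, C8 is a methyl group on N2, and C1 bears C7 in place of H1. The geometries come from B3LYP-D3(BJ)/def2-SVP; the barriers, electronic energies in the gas phase, count from the separated molecules. 30.5 kcal/mol at B3LYP-D3(BJ)/def2-SVP, 33.4 kcal/mol at ωB97M-V/def2-TZVP: this step's barrier moves by +2.9 kcal/mol between the two. Eight of ten of the 78 steps of its class computed alike show a move between +1.0 kcal/mol and +6.3 kcal/mol, with a median of +3.1 kcal/mol: this step lies inside that span. Here the allowance outweighs the class's median move, +3.1 kcal/mol; what carries over to a next step computed alike is the barrier at B3LYP-D3(BJ)/def2-SVP plus the class's median, with an allowance of 3.2 kcal/mol, as an estimate of the barrier at ωB97M-V/def2-TZVP: eight of ten or more of the counted steps lay inside. Left as it stands, this step's 30.5 kcal/mol at B3LYP-D3(BJ)/def2-SVP lies 2.9 kcal/mol from its barrier at ωB97M-V/def2-TZVP; adding the median gives 33.6 kcal/mol and leaves 0.2 kcal/mol: within the allowance. This step is itself among the 78 steps counted.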